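Notes to self on the formate-to-epoxide rearrangement, `C/[C:4](O)=[C:9](/C)C[O:7][CH:1]=O>>C[C@:4](O)([CH:1]=O)[C@@:9]1(C)C[O:7]1`.

The forecaster thought at once of an acyl shift from oxygen to carbon joined to a ring closure by the ester oxygen. It reasoned that the hydroxyl group would make the enol carbon C4 nucleophilic enough to attack the formyl carbon, a mistaken premise, since an enol's nucleophilic carbon is the far one, here C9, not the one that bears the hydroxyl group. The freed oxygen was expected to close onto the other alkene carbon in the same step.

What the drawings themselves say: in `C/[C:4](O)=[C:9](/C)C[O:7][CH:1]=O` the formyl carbon C1 hangs on O7, and O7 is joined through a methylene group to C9. C9 is doubly bonded to C4, which bears the hydroxyl group and a methyl group. In `C[C@:4](O)([CH:1]=O)[C@@:9]1(C)C[O:7]1` the formyl group sits on C4, and O7, the methylene carbon and C9 make a three-membered ring. So C4-C1 forms, C9-O7 forms, and C1-O7 breaks. C4-C9 drops to a single bond. The reacting atoms C1, C4, C9 and O7 make a ring of four at the transition state.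

On the cost, the forecaster reasoned that the formyl carbon should be only a moderate electrophile. It thought the enol would have to twist for the enol carbon to reach the formyl carbon through a small ring. The forecaster argued that building an epoxide on a carbon that becomes quaternary should cost energy, and that the ester would give up its stabilisation as its oxygen lets go. It expected two bonds forming and one breaking in a single gas-phase step to find little stabilisation of charge, so the barrier should be high.

On the geometry, the forecaster pictured both new bonds as partly made but still long at the saddle point. It guessed the carbon-oxygen contact would be the shorter of the two, since it thought bonds to oxygen should be shorter anyway. The forecaster judged that the product would be neither strongly stabilised nor strongly destabilised against the reactant, so it expected a central transition state.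

Now the calculation, geometry first. For the carbon-carbon contact the optimised saddle point has a C4-C1 distance of 1.75 Å at the transition state, on the way to a C4-C1 distance of 1.53 Å at the product end of the path. The blind forecast of 2.10 Å for C4-C1 at the transition state came out 0.35 Å too long. The epoxide-closing contact comes next: the same structure shows a C9-O7 distance of 1.99 Å, against a C9-O7 distance of 1.44 Å at the product end of the path. For this length, the blind forecast of 1.95 Å for C9-O7 at the transition state came out 0.04 Å too short, which counts as a hit. The guess that the carbon-oxygen contact would be the shorter of the two did not hold, though. The ester bond that is given up goes from a C1-O7 distance of 1.34 Å at the reactant end of the path to a C1-O7 distance of 1.72 Å at the transition state. The structure is a proper saddle point with a single imaginary frequency of 593i cm-1, and in that mode C4-C1 makes up 39% of the stretching of the three forming and breaking bonds in the imaginary mode, while C9-O7 makes up 22% of the stretching of the three forming and breaking bonds in the imaginary mode.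

How far has each bond come? A note on definitions before I use them: the bond orders are of Wiberg's kind, in the IAO basis and the charges are IAO charges, at B3LYP-D3(BJ)/def2-SVP. The computed picture is that C4-C1 stands at 67% of its change in bond order at the transition state, and C1-O7 stands at 51% of its change in bond order. For the ring closure, C9-O7 stands at 29% of its change in bond order. The old double bond keeps a bond order of 1.14 for C4-C9. Worth remembering for the sequence: along the path C4-C1 changes before C9-O7, and the path runs in one stage. The charges on the carbon that receives the oxygen are worth a look too: C9 with a charge of -0.12 e at the reactant end of the path becomes C9 with a charge of 0.21 e at the transition state. The oxygen itself goes from O7 with a charge of -0.34 e at the reactant end of the path to O7 with a charge of -0.45 e at the transition state. Over the whole set, on average the three forming and breaking bonds stand at 49% of their change in bond order. As to where the saddle point lies on the path, the blind forecast that the transition state would be central holds: the saddle point is central.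

Energies come at the end. Convention for everything below: barriers are counted from the minimum at the reactant end of the path; unless something else is named they are given in electronic energy, in the gas phase, at ωB97M-V/def2-TZVP//B3LYP-D3(BJ)/def2-SVP. The two ends of the path are separated by a reaction energy in electronic energy between the minima at the two ends of the path at ωB97M-V/def2-TZVP//B3LYP-D3(BJ)/def2-SVP in the gas phase that comes to 18.0 kcal/mol. At this level the product lies higher, relative to the reactant, than the forecaster guessed. A check with another functional yields a barrier in electronic energy above the minimum at the reactant end of the path at M06-2X/def2-TZVP//B3LYP-D3(BJ)/def2-SVP in the gas phase that comes to 67.1 kcal/mol. The number I want to keep is a barrier in electronic energy above the minimum at the reactant end of the path at ωB97M-V/def2-TZVP//B3LYP-D3(BJ)/def2-SVP in the gas phase that comes to 63.3 kcal/mol. Against that value, the blind forecast of 45.0 kcal/mol for the barrier in electronic energy above the minimum at the reactant end of the path at ωB97M-V/def2-TZVP//B3LYP-D3(BJ)/def2-SVP in the gas phase came out 18.3 kcal/mol too low.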